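`C[C:1](C#N)=[N+:3]=[N-:8].CCS(=O)(=O)[C:2]#[N:4]`

Two bonds have to be made, C1-C2 and N8-N4, and the drawn reaction shows the atoms that carry them: `C[C:1](C#N)=[N+:3]=[N-:8].CCS(=O)(=O)[C:2]#[N:4]>>CCS(=O)(=O)[C:2]1=[N:4][N:8]=[N:3][C@@:1]1(C)C#N`. The step drawn here, read from left to right, is a 1,3-dipolar cycloaddition of a diazo compound to a cyano group. The diazo compound is the molecule on the left. Its carbon C1 carries a methyl group and a cyano group and is doubly bonded to N3, which is in turn doubly bonded to the terminal nitrogen N8. The formal positive charge stands on N3 and the formal negative charge on N8. The other molecule is a cyanide of sulfur: C2 is triply bonded to N4 and singly bonded to the sulfur of an ethylsulfonyl group, whose sulfur also bears two doubly bonded oxygens and an ethyl chain. The new bonds join the carbon end of the diazo unit to C2 and its terminal nitrogen to N4. C1-N3 drops to a single bond. C2-N4 drops to a double bond. The product contains a new ring of C1, C2, N4, N8 and N3 and has no formal charges. C1, now a stereocentre, bears the methyl and cyano groups besides its ring bonds, and C2 bears the ethylsulfonyl group. In this class two molecules meet at the saddle point; level, geometries and harmonic frequencies: B3LYP-D3(BJ)/def2-SVP; ideal gases, 298.15 K, 1 atm each; barriers count from the separated molecules. The Gibbs free energy of activation is the electronic barrier plus the changes in zero-point energy and thermal enthalpy, plus the entropy term, which is minus the temperature times the change in entropy. This step has an electronic barrier of 5.1 kcal/mol; in free energy it stands at 19.6 kcal/mol: a correction of +14.5 kcal/mol. The entropy term alone comes to +14.2 kcal/mol: at the saddle point two molecules move as one unit, and free motion has turned into vibration. The median of the corrections over 57 counted steps of this class is +14.0 kcal/mol; between +12.5 kcal/mol and +14.7 kcal/mol lie four of five; the step told here lies inside that range. Adding 14.0 kcal/mol to the electronic barrier of each of these steps gave the one in free energy to within 1.5 kcal/mol in at least four cases in five: the margin to keep. For this step the sum is 19.1 kcal/mol, the computed barrier 19.6 kcal/mol: a gap of 0.5 kcal/mol, inside the margin.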